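`CC(=O)[C:8]1=[CH:9][C@H:11]2[C:10](=O)[O:6][C@@H:7]1[C:1](C(F)(F)F)=[CH:5]2`

Look for two bonds, C11-C10 and C7-O6, as you read this reaction from left to right: `CC(=O)[C:8]1=[CH:9][C@H:11]2[C:10](=O)[O:6][C@@H:7]1[C:1](C(F)(F)F)=[CH:5]2>>O=[C:10]=[O:6].CC(=O)[c:8]1[cH:7][c:1](C(F)(F)F)[cH:5][cH:11][cH:9]1`. The step drawn here, read from left to right, is a retro-Diels-Alder loss of carbon dioxide from the bicyclic adduct of a 2-pyrone and an alkyne.

What becomes of those two bonds? C11-C10 breaks and C7-O6 breaks, and the right-hand side draws no bond between atoms that stand apart on the left. What is the molecule on the left? It is a bicyclic lactone with C7 and C11 as its bridgeheads. Three bridges join them: C8 and C9 with a double bond between them, C1 and C5 with a double bond between them, and O6 with the carbonyl carbon C10. Each bridgehead carries one hydrogen. What sits next to C7? On one side, C8 bears an acetyl group; on the other, C1 bears a trifluoromethyl group. C9 and C5 each carry one hydrogen.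

And the right-hand side? You find two molecules there. One is carbon dioxide, made of C10, O6 and the carbonyl oxygen, and in it O6-C10 rises to a double bond. The other is a benzene ring of C7, C8, C9, C11, C5 and C1, bearing the acetyl group on C8 and the trifluoromethyl group on C1, with C7 between those two ring atoms. In that ring, C11-C5, C11-C9, C1-C7 and C7-C8, drawn single on the left, gain double-bond character. C5-C1 and C9-C8, drawn double on the left, become bonds of the benzene ring.

The comparison is of electronic energies in the gas phase; reaction energies are differences between the separate, relaxed molecules of the two sides; one set of geometries, optimised at B3LYP-D3(BJ)/def2-SVP, serves both levels. This step's reaction energy reads -46.9 kcal/mol at B3LYP-D3(BJ)/def2-SVP and -43.6 kcal/mol at ωB97M-V/def2-TZVP: a shift of +3.3 kcal/mol. In this class, with 367 steps counted, the median shift is +3.6 kcal/mol, with eight of ten between +3.0 kcal/mol and +4.4 kcal/mol; this step is among those counted and lies inside that span. With a further step of this class in hand, the class's rule gives its reaction energy at ωB97M-V/def2-TZVP as the one at B3LYP-D3(BJ)/def2-SVP plus 3.6 kcal/mol, give or take 0.8 kcal/mol (how far the span above reaches from its median); the margin tells how well the one level can stand in for the other in this class, not how accurate either is. Applied to this step, the rule turns -46.9 kcal/mol into -43.3 kcal/mol (plus 3.6 kcal/mol), against -43.6 kcal/mol at ωB97M-V/def2-TZVP, 0.3 kcal/mol away, inside the margin.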